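`CS[C:4]([O:7][CH2:5][C:8](C)=[CH2:3])=[S:1]`

Two bonds are on the board, S1-C3 and O7-C5, in this step: `CS[C:4]([O:7][CH2:5][C:8](C)=[CH2:3])=[S:1]>>CS[C:4](=[O:7])[S:1][CH2:3][C:8](C)=[CH2:5]`. S1-C3 forms and O7-C5 breaks. Around them the drawn bonds change as well: C4-O7 rises to a double bond, S1-C4 drops to a single bond, C5-C8 rises to a double bond, and C8-C3 drops to a single bond. The step drawn here, read from left to right, is a concerted [3,3] rearrangement of an O-allylic thiono compound to the S-allylic thiolo compound.

So we have one saddle point between two structures, and we can ask plain questions about it. How high is it? Does its height depend on the kind of energy we quote? From which point do we start the count? And where does the step end up?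

To fix our terms, the level is ωB97M-V/def2-TZVP//B3LYP-D3(BJ)/def2-SVP in the gas phase and the energies are given in electronic energy, unless something else is named; a barrier is counted from the reactant at its lowest located minimum. For this step the calculation gives a 29.5 kcal/mol barrier in electronic energy above the reactant at its lowest located minimum at ωB97M-V/def2-TZVP//B3LYP-D3(BJ)/def2-SVP in the gas phase.

Let us now walk through the kinds of energy, one at a time, beginning from that bare electronic number. What do we write once zero-point energy enters? We write a 28.1 kcal/mol barrier in electronic energy with zero-point energy above the reactant at its lowest located minimum at ωB97M-V/def2-TZVP//B3LYP-D3(BJ)/def2-SVP in the gas phase. And with enthalpy? Here the step has a 27.9 kcal/mol barrier in enthalpy above the reactant at its lowest located minimum at ωB97M-V/def2-TZVP//B3LYP-D3(BJ)/def2-SVP in the gas phase. Free energy comes next, and we put down a 28.8 kcal/mol barrier in free energy (harmonic, 1 atm) above the reactant at its lowest located minimum at ωB97M-V/def2-TZVP//B3LYP-D3(BJ)/def2-SVP in the gas phase. What about the treatment of the low modes? With that treatment we put down a 28.5 kcal/mol barrier in free energy (low modes after Grimme, 1 atm) above the reactant at its lowest located minimum at ωB97M-V/def2-TZVP//B3LYP-D3(BJ)/def2-SVP in the gas phase.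

For a dissolved species, the standard state is the reference concentration to which its free energy is referred. Changing the standard state, we write a 28.8 kcal/mol barrier in free energy (harmonic, 1 M) above the reactant at its lowest located minimum at ωB97M-V/def2-TZVP//B3LYP-D3(BJ)/def2-SVP in the gas phase and a 28.5 kcal/mol barrier in free energy (low modes after Grimme, 1 M) above the reactant at its lowest located minimum at ωB97M-V/def2-TZVP//B3LYP-D3(BJ)/def2-SVP in the gas phase.

So far each barrier starts from the reactant at its lowest located minimum. Is there another starting point? The calculation has one, and with it the step carries a 25.7 kcal/mol barrier in electronic energy above the minimum at the reactant end of the path at ωB97M-V/def2-TZVP//B3LYP-D3(BJ)/def2-SVP in the gas phase.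

Where does the step lead? We note a reaction energy in electronic energy between the minima at the two ends of the path at B3LYP-D3(BJ)/def2-SVP in the gas phase that comes to -7.7 kcal/mol. We also note a reaction energy in electronic energy between the minima at the two ends of the path at ωB97M-V/def2-TZVP//B3LYP-D3(BJ)/def2-SVP in the gas phase that comes to -8.8 kcal/mol.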